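Here is the compound on the page: `O=C(Nc1n[cH:8][c:9](-[c:2]2[c:6]([CH3:5])ccc[cH:10]2)[n:1]1[CH3:3])c1ccc(F)cc1`. We ran OrbMol v2, a neural network potential. Start at the far end, at the fluorine on the benzene ring. Straight across that ring sits the carbonyl carbon of an amide, and the amide nitrogen runs on to the carbon lying between the two nitrogens of a five-membered imidazole ring. From that carbon, follow the ring round through its other nitrogen to C8, then on to C9. There the path leaves the imidazole through C2 and enters a second benzene ring. The amide and its fluorinated ring ride along as passengers, and our attention stays on the link C2-C9. No bond forms or breaks: this is a turn about the bond between two aromatic rings, through the plane. Next to the axis, C6 bears a methyl group, C10 bears a hydrogen, N1 bears a methyl group and C8 bears a hydrogen. Going through the plane brings C6 past C8 and C10 past N1.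

The drawing leaves several things open. How far from the plane do the rings sit at each end of the motion? Which hydrogens come nearest each other on each edge as the rings go through? Does the link itself stretch, and does the angle at C9 open? What does the whole passage cost, and do the two ends come out level?

Take the shape first. The twist about C2-C9 moves from about 70° through 6° at the transition state to about 55°. At the transition state the dihedral angle C6-C2-C9-N1 comes to -172°. Now look at each edge in turn. At the transition state, where C6 meets C8, H5···H8 is down to 2.03 Å. On the edge where C10 faces N1, the closest contact at the transition state is H10···H3 at 1.94 Å. Next comes the frame around the moving link. At the transition state C2-C9 comes to 1.48 Å; it is 1.48 Å in the first minimum and 1.47 Å in the second minimum. The angle C2-C9-N1 reads 126° at the transition state, against 123° in the first minimum and 123° in the second minimum.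

Now for the cost. Numbers mean electronic energy, gas phase, with barriers from the first minimum, save where noted. The passage carries an 8.6 kcal/mol barrier in electronic energy and a barrier of 11.3 kcal/mol in Grimme's free energy at 298 K. Only one starting conformer was followed. 0.6 kcal/mol in electronic energy parts the two ends, which count as level. Only this passage was computed, not the one that brings C6 past N1. The free energy of the step comes to 1.0 kcal/mol. Keep this note with the drawing when you plan changes around C9. The potential learned from ωB97M-V/def2-TZVPD.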